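`Clc1cccc([C:6]#[N+:9][O-:3])c1.C[C:4]#[C:1]Br>>C[c:4]1[o:3][n:9][c:6](-c2cccc(Cl)c2)[c:1]1Br`

`CC[C:6]#[N+:9][O-:3].C[C:4]#[C:1]Br>>CC[c:6]1[n:9][o:3][c:4](C)[c:1]1Br`

Each of the two reactions drawn here, read from left to right, is a 1,3-dipolar cycloaddition of a nitrile oxide to an alkyne.

The 3-chlorophenyl member and the ethyl member share one alkyne, `C[C:4]#[C:1]Br`, whose triple bond C1-C4 carries a bromine atom on C1 and a methyl group on C4. They also share the reacting unit of the nitrile oxide: C6 is triple-bonded to N9, and N9 is bonded to O3, with a formal positive charge on N9 and a formal negative charge on O3. Two bonds form in each member: C6-C1 joins the nitrile oxide carbon to the bromine-bearing alkyne carbon, and O3-C4 joins the oxygen to the methyl-bearing alkyne carbon. No bond breaks as drawn; C6-N9, C1-C4 and N9-O3 all stand as bonds of the new ring. The one group that is changed sits directly on C6, an atom that gains a bond: a 3-chlorophenyl group in `[O-:3][N+:9]#[C:6]c1cccc(Cl)c1` and an ethyl group in `CC[C:6]#[N+:9][O-:3]`. The chlorine stands at the meta position of the benzene ring. Each product is an isoxazole, a five-membered ring. Around it run O3, N9, C6, C1 and C4, with bromine on C1 and the changed group on C6: `Cc1onc(-c2cccc(Cl)c2)c1Br` for the 3-chlorophenyl member and `CCc1noc(C)c1Br` for the ethyl member.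

At 1.0 kcal/mol or less a gap counts as too close to call; both members' barriers are counted from the separated molecules; one set of geometries, from B3LYP-D3(BJ)/def2-SVP, serves both levels; all barriers here are electronic energies in the gas phase. The barriers at B3LYP/def2-SVP are 19.5 kcal/mol for the 3-chlorophenyl member and 17.4 kcal/mol for the ethyl member; the gap is 2.1 kcal/mol, and the lower barrier is the ethyl member's. At B3LYP-D3(BJ)/def2-SVP the barrier is 11.6 kcal/mol for the 3-chlorophenyl member and 10.5 kcal/mol for the ethyl member; between the two lies a gap of 1.1 kcal/mol, the ethyl member being the lower. The barriers move by -7.9 kcal/mol for the 3-chlorophenyl member and by -6.9 kcal/mol for the ethyl member between B3LYP/def2-SVP and B3LYP-D3(BJ)/def2-SVP; with its sign, as the ethyl member's barrier less the 3-chlorophenyl member's, the gap reads -2.1 kcal/mol and then -1.1 kcal/mol: a move of 1.0 kcal/mol. Taking the counted pairs of the class together, 244 pairs of 171 reactions, a gap moves by 0.4 kcal/mol in the median where a barrier moves by 6.4 kcal/mol (sizes alone), and by 1.0 kcal/mol or less in eight pairs of ten; of the 134 pairs whose gap is called at B3LYP/def2-SVP, the order at B3LYP-D3(BJ)/def2-SVP is the same in 115, the reverse in none and too close to call in 19; the class's count takes in this pair too. With a further pair of the class in view, the gap at B3LYP-D3(BJ)/def2-SVP is usually found within 1.0 kcal/mol of the gap at B3LYP/def2-SVP; the barriers themselves move at least twice as far: 6.4 kcal/mol in the median against 0.4 kcal/mol; these numbers leave aside how near either level comes to the truth. For this pair the gap's move is 1.0 kcal/mol: within the 1.0 kcal/mol that covers eight cases of ten; the order of the two holds, with the ethyl member the lower at B3LYP/def2-SVP as at B3LYP-D3(BJ)/def2-SVP.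

How often such an estimate holds was counted on some computed cases of the class; for further cases it may hold less often.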